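Which bonds have to be made and broken in `COCc1ccc[c:1]([N+:7]#[C-:6])c1>>COCc1ccc[c:1]([C:6]#[N:7])c1`, and what barrier does the step carry?

As drawn, from left to right, this step is a rearrangement of an isocyanide to a nitrile.

C1-C6 has to form and C1-N7 has to break: one bond is made and one bond is broken. Three atoms react: C1, a carbon of the benzene ring; N7, the nitrogen of the isocyanide group; and C6, the terminal carbon of that group. In the reactant, C1 is bound to two ring carbons and to N7. N7 has two neighbours, C1 and C6, and carries a formal positive charge. C6 has N7 as its single neighbour and carries a formal negative charge. A triple bond links these two atoms, and it is drawn as a triple bond on both sides of the arrow. The ring has six carbon atoms and holds one further substituent, a methoxymethyl group, attached through its methylene carbon. One unsubstituted ring carbon stands between the carbon bearing that group and C1, and three stand between them the other way round the ring. The ether oxygen of the group links the methylene carbon to a methyl group. This substituent holds none of the reacting atoms, and its bonds are drawn alike in reactant and product. Both molecules are neutral overall, and they are isomers, each with nine carbon atoms, nine hydrogen atoms, one nitrogen and one oxygen. The new bond in the product is C1-C6: C1 now bears a cyano group, with C6 as its carbon and N7 as its terminal nitrogen, and both atoms are formally uncharged.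

Both barriers count from the reactant at its lowest located minimum, at B3LYP-D3(BJ)/def2-SVP, with geometries and harmonic frequencies of that level, as an ideal gas at 298.15 K and 1 atm; in this class one molecule passes through the saddle point.

From electronic to Gibbs free energy a barrier adds three changes: zero-point energy, thermal enthalpy, and entropy times minus the temperature.

The barrier goes from 42.2 kcal/mol in electronic energy to 40.7 kcal/mol in free energy: by -1.5 kcal/mol.

192 reactions of the class are counted: their median correction is -1.5 kcal/mol, and four of five run from -1.9 kcal/mol to -1.3 kcal/mol; here it lies inside that range.

For a further reaction of the class: its electronic barrier less 1.5 kcal/mol, margin 0.4 kcal/mol: enough in at least four of five counted reactions.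

Here: 42.2 kcal/mol less 1.5 kcal/mol leaves 40.7 kcal/mol, against 40.7 kcal/mol computed: 0.0 kcal/mol apart, inside the margin.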